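`C[N+:6]([C-:4](Cl)[CH:7]=[CH2:9])=[CH2:1]`

C1-C9 is the bond to be made in `C[N+:6]([C-:4](Cl)[CH:7]=[CH2:9])=[CH2:1]>>C[N:6]1[C:4](Cl)=[CH:7][CH2:9][CH2:1]1`, and no bonded pair of atoms is parted. As drawn, from left to right, this step is a 1,5-electrocyclisation of a C-vinyl azomethine ylide. The reactant is an open chain of five heavy atoms with formal charges on two neighbours, a positive N6 and a negative C4. N6 holds a methyl group and a double bond to the methylene end C1. C4 holds the chlorine and a vinyl group, in which C7 is double-bonded to the methylene end C9. Joining C1 to C9 closes N6, C4, C7, C9 and C1 into a five-membered ring. N6-C1 drops to a single bond, C7-C9 drops to a single bond, and C4-C7 rises to a double bond. The product carries no formal charge. The structures are the gas-phase ones throughout, and a solvent model is laid on them in single-point calculations; barriers are told in electronic energy, at B3LYP-D3(BJ)/def2-SVP; as its zero a barrier has the reactant at its lowest located minimum. This step has a barrier of 13.7 kcal/mol in a conductor-like polarizable continuum model of acetonitrile and one of 13.3 kcal/mol in the SMD (solvation model based on density) continuum model of acetonitrile: a change of -0.4 kcal/mol. Across the 169 steps counted in this class, the barrier shifts by a median of -0.5 kcal/mol, in eight of ten steps by -0.6 kcal/mol to -0.3 kcal/mol; this step is one of the counted; it lies within that span. Should a further step of the class come up, its barrier in the conductor-like model of acetonitrile less 0.5 kcal/mol stands for the one in the SMD model of acetonitrile, plus or minus 0.2 kcal/mol (so far does the span reach from its median); that margin is on the change of model alone. For the step at hand, 13.7 kcal/mol less 0.5 kcal/mol gives 13.2 kcal/mol; in the SMD model of acetonitrile the calculation finds 13.3 kcal/mol; the two lie 0.1 kcal/mol apart, inside the margin; the barrier in the conductor-like model of acetonitrile, left as it is, lies 0.4 kcal/mol from the value computed in the SMD model of acetonitrile.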